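The bonds to be made and broken can be read from `COC(C[CH:2]=[O+:9][BH-:8](C)C)OC>>COC(C[CH2:2][O:9][B:8](C)C)OC`: H8-C2 forms and B8-H8 breaks. As drawn, from left to right, this step is a hydride shift from boron to carbon in the Lewis adduct of a borane and a carbonyl compound. In the reactant, B8 is four-coordinate: it carries two methyl groups and H8, and its fourth bond goes to O9. O9 is bonded to B8 and, through a double bond, to C2. The drawing places a formal positive charge on O9 and a formal negative charge on B8. C2 is the carbonyl carbon of an aldehyde unit: besides O9, it bears one hydrogen atom and a methylene carbon. That methylene carbon is joined in turn to an acetal carbon, which bears two methoxy groups and one hydrogen atom. The two methoxy groups therefore stand on the carbon two bonds away from C2, and neither is attached to a reacting atom. The chain is open, and neither molecule contains a ring as drawn.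

H8 starts on B8 and ends on C2. These two atoms are not bonded to each other in either structure; both are attached to O9, so H8 moves between two neighbours of the same oxygen atom. In the same step, C2-O9 drops to a single bond. B8-O9 is drawn as a single bond on both sides of the arrow. No other atom enters or leaves, so reactant and product are isomers.

The product is drawn without formal charges and is an alkoxyborane. C2 now bears two hydrogen atoms, the former H8 and the one it already had, so it is a methylene carbon bonded to O9 and to the neighbouring methylene carbon of the chain. B8 is three-coordinate, with its two methyl groups and O9 as its substituents. O9 links C2 and B8 through two single bonds. The acetal carbon, its two methoxy groups and the methylene carbon next to C2 keep all their bonds, and the two methyl groups stay on B8.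

How far a bond has come means the share that it has made of its change in Wiberg bond order between the path's two ends; energies are electronic, at B3LYP-D3(BJ)/def2-SVP, in the gas phase, counted from the minimum at the reactant end of the path. 12.4 kcal/mol up to the saddle point, -46.0 kcal/mol from end to end of the path. At the saddle point H8-C2 measures 1.94 Å (bond order 0.10) and B8-H8 measures 1.26 Å (bond order 0.80). On the mean the two forming and breaking bonds have come 13% of their way at the saddle point; the 180 steps of its class computed alike show a median of 11%, eight of ten between 4% and 14%: this step lies at the upper edge of that span, within a point of its end. Up to a reaction energy of -37.6 kcal/mol, their median, these steps make up the more downhill half, with saddle points at a median of 12%; the other half at 9%: 3 points apart, the more downhill half the further along, but step by step the tie is weak (a correlation of -0.23 between reaction energy and progress; short of -0.50): in this class the two halves do not part clearly; this step is of the more downhill half. Its class beside two others computed alike, in the order of their median reaction energies; each gives that median and the median of how far the bonds have come at the saddle points: this step's class, 180 steps: -37.6 kcal/mol, 11%; a 1,3-dipolar cycloaddition of a nitrile oxide to an imine, 35 steps: -33.2 kcal/mol, 24%; a 1,3-dipolar cycloaddition of nitrous oxide to an alkene, 76 steps: +0.9 kcal/mol, 42%. Eight of ten or more of the steps of this step's class keep within 7 points of its median; allow for as much on a next step of the class. At the more reliable ωB97M-V/def2-TZVP the median reaction energy for the 1,3-dipolar cycloaddition of nitrous oxide to an alkene would be about -5 kcal/mol in place of +0.9 kcal/mol, so over half of the steps counted for it are downhill, not uphill.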